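Which bonds change in `CCO[C@@H:4](C)[C:2](=O)[CH:5]=[N+:7]=[N-:1]>>CCO[C@@H:4](C)[CH:5]=[C:2]=O.[N:7]#[N:1]`, and how high is the barrier of this step? The bond C4-C5 has to be made, and the bonds C4-C2 and C5-N7 have to be broken. The step drawn here, read from left to right, is a Wolff rearrangement. The reactant `CCO[C@@H:4](C)[C:2](=O)[CH:5]=[N+:7]=[N-:1]` is a diazo ketone. Its carbonyl carbon, C2, is bonded to C4 on one side and to C5 on the other. C5 carries one hydrogen and the diazo group, in which N7 bears the formal positive charge and the terminal N1 the formal negative charge. C4 is a stereocentre with one hydrogen, a methyl group and an ethoxy group. New in the product `CCO[C@@H:4](C)[CH:5]=[C:2]=O` is the ketene unit: C5 now bears C4, C2-C5 rises to a double bond, and C2 is left with two double bonds, one to C5 and one to oxygen. The second product, `[N:7]#[N:1]`, is dinitrogen, with N7-N1 now a triple bond and no formal charge on either nitrogen. Gas phase, electronic energies, barriers from the reactant at its lowest located minimum; the geometries come from B3LYP-D3(BJ)/def2-SVP. This step's barrier reads 45.2 kcal/mol at B3LYP/def2-SVP and 44.9 kcal/mol at B3LYP-D3(BJ)/def2-SVP, a move by -0.3 kcal/mol. Its class, 107 steps computed alike, has a median of 0.0 kcal/mol for that change, with eight of ten from -0.8 kcal/mol to +0.7 kcal/mol: this step lies inside that span. A small median move, 0.0 kcal/mol: the allowance is what to mind; what carries over to a next step computed alike is the barrier at B3LYP/def2-SVP plus the class's median, with an allowance of 0.8 kcal/mol, as an estimate of the barrier at B3LYP-D3(BJ)/def2-SVP: the sum lay that near in eight of ten or more of the steps counted. Left as it stands, this step's 45.2 kcal/mol at B3LYP/def2-SVP lies 0.3 kcal/mol from its barrier at B3LYP-D3(BJ)/def2-SVP; the class's median added gives a sum of 45.2 kcal/mol, 0.3 kcal/mol away: within the allowance. The 107 steps counted include this step.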